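What am I looking at in this step, atom by atom?

Start from the groups on the reacting atoms in the drawing: `C[C:7]#[N+:9][O-:3].C/[CH:4]=[CH:8]\Cl>>C[C:7]1=[N:9][O:3][C@H:8](Cl)[C@@H:4]1C`. As drawn, from left to right, this step is a 1,3-dipolar cycloaddition of a nitrile oxide to an alkene. On the left stands the nitrile oxide `C[C:7]#[N+:9][O-:3]`, with a methyl group on C7. A triple bond joins C7 to N9, which carries the positive charge, and N9 is bonded to O3, which carries the negative charge. Its partner is the alkene `C/[CH:4]=[CH:8]\Cl`, with a methyl group and a hydrogen on C4, and a chlorine and a hydrogen on C8; the methyl group and the chlorine stand cis across the double bond. On the right stands one neutral molecule, `C[C:7]1=[N:9][O:3][C@H:8](Cl)[C@@H:4]1C`, a ring of five atoms running C7, N9, O3, C8, C4. Two bonds are new there: C7-C4 and O3-C8. The drawing shows no bond gone. C7-N9 drops to a double bond, and C4-C8 drops to a single bond. C4 and C8 are stereocentres in the product.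

All energies are electronic energies in the gas phase; reaction energies are differences between the separate, relaxed molecules of the two sides; only the level of the energy changes: the geometries are those of B3LYP-D3(BJ)/def2-SVP. From B3LYP-D3(BJ)/def2-SVP to B3LYP-D3(BJ)/def2-TZVP this step's reaction energy goes from -43.6 kcal/mol to -39.8 kcal/mol: a shift of +3.8 kcal/mol. Within the class, over 1,539 counted steps, the shift has its median at +4.4 kcal/mol; +3.3 kcal/mol to +5.6 kcal/mol holds eight of ten; among those counted, this step lies inside that span. For a further step of this class, the reaction energy at B3LYP-D3(BJ)/def2-TZVP is estimated as the one at B3LYP-D3(BJ)/def2-SVP plus 4.4 kcal/mol, with a margin of 1.2 kcal/mol, that span's farthest reach from its median; the margin is on the shift between the two levels alone, not on how accurate either level is. For this step the rule yields -43.6 kcal/mol plus 4.4 kcal/mol, that is -39.2 kcal/mol; at B3LYP-D3(BJ)/def2-TZVP the calculation gives -39.8 kcal/mol, 0.6 kcal/mol away, inside the margin. B3LYP-D3(BJ)/def2-TZVP puts this step's reaction energy too high: on the same geometries ωB97M-V/def2-TZVP gives -50.2 kcal/mol.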